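In `COc1ccc([C:8]2=[C:6](C(F)(F)F)[CH2:1][S:3](=O)(=O)[CH2:2]2)cc1>>COc1ccc([C:8]([C:6](C(F)(F)F)=[CH2:1])=[CH2:2])cc1.O=[S:3]=O` no bond forms and two bonds break: C1-S3 and C2-S3. C1-C6 rises to a double bond and C8-C2 rises to a double bond, while C6-C8 drops to a single bond. The reactant is a five-membered ring of C8, C6, C1, S3 and C2. S3 is a sulfone sulfur, carrying two oxygen atoms by double bonds, and C1 and C2 are the two methylene carbons joined to it. C6 and C8 share the only double bond of this ring. C6 bears the trifluoromethyl group, and C8 bears a phenyl ring with a methoxy group para to C8. The ring is therefore unsymmetrical as drawn: C1 is joined to the carbon with the trifluoromethyl group, C2 to the carbon with the aryl group, and C1-S3 and C2-S3 are two different bonds. Taking S3 out with both its oxygen atoms opens the ring and leaves a chain of four carbons, in the sequence C1, C6, C8, C2. This chain is a diene whose two double bonds end in methylene groups, with a single bond between C6 and C8. The other product is sulfur dioxide, in which the sulfur keeps both oxygen atoms and has no bond to carbon. The electron pairs balance on the drawn structures: the diene has two carbon-carbon double bonds in place of the one in the ring, one of the two bonds lost at S3 supplies the pair for the new double bond, and the other stays on sulfur as a lone pair. No bond of the trifluoromethyl group or of the methoxy-bearing phenyl ring is among the changes. How high is the saddle point between the ring and the two products?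

Energies are electronic, at B3LYP-D3(BJ)/def2-SVP; the barrier is counted from the minimum at the reactant end of the path; each number in a solvent rests on single points at the gas-phase geometries and is set against the gas phase; 0.5 kcal/mol or less counts as about the same. For the extrusion of sulfur dioxide from `COc1ccc([C:8]2=[C:6](C(F)(F)F)[CH2:1][S:3](=O)(=O)[CH2:2]2)cc1`, the calculation gives a barrier of 20.8 kcal/mol in the gas phase. Acetonitrile raises the barrier by 1.4 kcal/mol in the conductor-like model and raises it by 1.8 kcal/mol in SMD. Toluene raises the barrier by 0.9 kcal/mol in the conductor-like model and raises it by 1.2 kcal/mol in SMD. In the conductor-like model the barrier comes out about the same in acetonitrile and in toluene: 0.5 kcal/mol apart. By charge is meant the IAO charge. The labelled atoms are the ring atoms C1, C2, C6, C8 and S3 as drawn: C1-S3 and C2-S3 break, C1-C6 and C8-C2 rise to double bonds, and C6-C8 drops to a single bond. At the transition state the labelled atoms bear 0.67 e less charge, signs aside, than at the reactant end of the path. In every 100 steps computed alike whose labelled atoms bear over 0.10 e less charge, signs aside, at the transition state, acetonitrile in the conductor-like model lowers the barrier in 31, raises it in 31 and leaves it about the same in 38: this step belongs to the 31 with the higher barrier; in SMD acetonitrile raises this step's barrier. B3LYP-D3(BJ)/def2-SVP puts this step's gas-phase barrier too low: on the same geometries ωB97M-V/def2-TZVP gives 35.2 kcal/mol.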